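In `O=c1o[cH:9][cH:6][cH:8][cH:3]1.CS[CH:2]=[CH2:1]>>CS[C@H:2]1[C@H:9]2OC(=O)[C@H:3]([CH:8]=[CH:6]2)[CH2:1]1`, C3 lies next to the carbonyl carbon of the ring and C9 carries the ring oxygen. On the alkene, C2 carries the sulfur with its methyl group, and C1 is a methylene end.

What has to change? The new bonds are C3-C1 and C9-C2, so a bridged bicyclic product closes. C8-C6 rises to a double bond, while C3-C8, C6-C9 and C1-C2 each drop to a single bond. The step drawn here, read from left to right, is a Diels-Alder reaction of a 2-pyrone with an alkene.

How hard should this be? The forecaster reasoned that the sulfur on C2 would lower the barrier somewhat. The forecaster argued that the stabilisation of the planar ring would have to be surrendered, and that this cost would raise the barrier above that of an open-chain diene. It reasoned that the same cost would make the reaction less exothermic. The forecaster judged that the bridged product would eat further into the energy released. Trading double bonds for single bonds should still make the reaction clearly downhill, though moderated.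

How high is the climb? Energies are given in electronic energy at ωB97M-V/def2-TZVP//B3LYP-D3(BJ)/def2-SVP in the gas phase and a barrier is counted from the separated molecules, unless something else is named. The calculation finds a 22.9 kcal/mol barrier above the separated molecules, in electronic energy at ωB97M-V/def2-TZVP//B3LYP-D3(BJ)/def2-SVP in the gas phase. On this climb, the blind forecast of 26.0 kcal/mol for the barrier in electronic energy above the separated molecules at ωB97M-V/def2-TZVP//B3LYP-D3(BJ)/def2-SVP in the gas phase came out 3.1 kcal/mol too high.

What do other functionals give on the same geometries? On the geometries optimised at B3LYP-D3(BJ)/def2-SVP, the saddle point's and those of the minima on both sides, the barrier in electronic energy above the separated molecules in the gas phase comes to 18.1 kcal/mol at B3LYP-D3(BJ)/def2-SVP, 22.4 kcal/mol at M06-2X/def2-TZVP, 18.7 kcal/mol at PBE0-D3(BJ)/def2-TZVP, 23.8 kcal/mol at ωB97X-D/6-311+G(d,p) and 22.9 kcal/mol at ωB97M-V/def2-TZVP. The shifts against the geometry's own level come next. With B3LYP-D3(BJ)/def2-SVP as the reference, M06-2X/def2-TZVP//B3LYP-D3(BJ)/def2-SVP gives a barrier, counted from the separated molecules, that is 4.3 kcal/mol higher, in electronic energy in the gas phase. Next, with B3LYP-D3(BJ)/def2-SVP as the reference, PBE0-D3(BJ)/def2-TZVP//B3LYP-D3(BJ)/def2-SVP moves the barrier, counted from the separated molecules, by no more than 0.6 kcal/mol, in electronic energy in the gas phase: the two values count as about the same. Last, with B3LYP-D3(BJ)/def2-SVP as the reference, ωB97X-D/6-311+G(d,p)//B3LYP-D3(BJ)/def2-SVP gives a barrier, counted from the separated molecules, that is 5.7 kcal/mol higher, in electronic energy in the gas phase.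

Where does the step lead? The path ends with a reaction energy that comes to -21.7 kcal/mol between the minima at the two ends of the path, in electronic energy at ωB97M-V/def2-TZVP//B3LYP-D3(BJ)/def2-SVP in the gas phase. The same path shows a reaction energy that comes to -15.3 kcal/mol between the minima at the two ends of the path, in electronic energy at B3LYP-D3(BJ)/def2-SVP in the gas phase. The step has a reaction energy that comes to -28.2 kcal/mol between the separate, relaxed molecules of the two sides, in electronic energy at ωB97M-V/def2-TZVP//B3LYP-D3(BJ)/def2-SVP in the gas phase. The blind forecast of -22.0 kcal/mol for the reaction energy in electronic energy between the separate, relaxed molecules of the two sides at ωB97M-V/def2-TZVP//B3LYP-D3(BJ)/def2-SVP in the gas phase came out 6.2 kcal/mol too high.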